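`CO[C:7]1=[C:4](C(F)(F)F)[C@H:9]2CC[C@@H:6]1[C:2]2=[O:1]`

Let us start at the board with what is attached where. A methoxy group sits on C7 and a trifluoromethyl group sits on C4, and those two carbons share a double bond. C7 is bonded to the bridgehead C6, while C4 is bonded to the bridgehead C9. Each bridgehead carries one hydrogen. A chain of two methylene carbons links the two bridgeheads, and the carbonyl carbon C2, which holds O1, links them as well. We write the step out in full: `CO[C:7]1=[C:4](C(F)(F)F)[C@H:9]2CC[C@@H:6]1[C:2]2=[O:1]>>CO[C:7]1=[CH:6]CC[CH:9]=[C:4]1C(F)(F)F.[C-:2]#[O+:1]`. The step drawn here, read from left to right, is a cheletropic loss of carbon monoxide from a cyclic ketone to a diene.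

Reading the two sides against each other, we see that C9-C2 and C6-C2 break. C9-C4 and C7-C6 each rise to a double bond, C2-O1 rises to a triple bond, and C4-C7 drops to a single bond. C2 and O1 leave as carbon monoxide. The remaining ring is the diene `COC1=CCCC=C1C(F)(F)F`.

What should all of that cost? The forecaster reasoned that the cage should release stored energy when the bridge departs. It thought that conjugation in the growing diene should lower the barrier. The forecaster concluded that these gains and the very strong bond in carbon monoxide would make the whole reaction clearly downhill.

Now we need energies, and we settle their terms: what follows is electronic energy at ωB97M-V/def2-TZVP on geometries from B3LYP-D3(BJ)/def2-SVP in the gas phase wherever nothing else is named, with each barrier counted from the reactant at its lowest located minimum. For this saddle point the calculation gives a barrier in electronic energy above the reactant at its lowest located minimum at ωB97M-V/def2-TZVP//B3LYP-D3(BJ)/def2-SVP in the gas phase that comes to 37.1 kcal/mol. The blind forecast of 30.0 kcal/mol for the barrier in electronic energy above the reactant at its lowest located minimum at ωB97M-V/def2-TZVP//B3LYP-D3(BJ)/def2-SVP in the gas phase was 7.1 kcal/mol too low. The count can also begin at the minimum that the path itself reaches on the reactant side, and from there we read a barrier in electronic energy above the minimum at the reactant end of the path at ωB97M-V/def2-TZVP//B3LYP-D3(BJ)/def2-SVP in the gas phase that comes to 37.1 kcal/mol.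

Next we hold every structure fixed and let only the method vary. With the saddle point and the minima on both sides kept as optimised at B3LYP-D3(BJ)/def2-SVP, the barrier in electronic energy above the reactant at its lowest located minimum in the gas phase comes to 34.1 kcal/mol at B3LYP-D3(BJ)/def2-SVP, 33.4 kcal/mol at B3LYP/6-31G(d), 35.2 kcal/mol at M06-2X/6-31G(d) and 37.1 kcal/mol at ωB97M-V/def2-TZVP. We then set two of these beside the geometry's own level. In electronic energy in the gas phase, the change from B3LYP-D3(BJ)/def2-SVP to B3LYP/6-31G(d)//B3LYP-D3(BJ)/def2-SVP moves the barrier, counted from the reactant at its lowest located minimum, by 0.7 kcal/mol, which counts as about the same. On the second comparison, in electronic energy in the gas phase, the change from B3LYP-D3(BJ)/def2-SVP to M06-2X/6-31G(d)//B3LYP-D3(BJ)/def2-SVP raises the barrier, counted from the reactant at its lowest located minimum, by 1.1 kcal/mol.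

Last, we put a continuum around the same structures, still at the geometry's own level. For the first of our two solvents, going from the gas phase to a conductor-like polarizable continuum model of toluene at B3LYP-D3(BJ)/def2-SVP, in electronic energy, raises the barrier, counted from the reactant at its lowest located minimum, by 1.2 kcal/mol. With the other model of that solvent, going from the gas phase to the SMD (solvation model based on density) continuum model of toluene at B3LYP-D3(BJ)/def2-SVP, in electronic energy, raises the barrier, counted from the reactant at its lowest located minimum, by 2.1 kcal/mol. For the second solvent, going from the gas phase to a conductor-like polarizable continuum model of acetonitrile at B3LYP-D3(BJ)/def2-SVP, in electronic energy, raises the barrier, counted from the reactant at its lowest located minimum, by 2.1 kcal/mol. With its other model, going from the gas phase to the SMD (solvation model based on density) continuum model of acetonitrile at B3LYP-D3(BJ)/def2-SVP, in electronic energy, raises the barrier, counted from the reactant at its lowest located minimum, by 3.1 kcal/mol.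

Where does the step lead? The step closes with a reaction energy of 2.6 kcal/mol in electronic energy between the minima at the two ends of the path at ωB97M-V/def2-TZVP//B3LYP-D3(BJ)/def2-SVP in the gas phase. Next comes a reaction energy of 4.9 kcal/mol in electronic energy between the minima at the two ends of the path at B3LYP-D3(BJ)/def2-SVP in the gas phase. Then we have a reaction energy of 5.2 kcal/mol in electronic energy between the separate, relaxed molecules of the two sides at ωB97M-V/def2-TZVP//B3LYP-D3(BJ)/def2-SVP in the gas phase. The blind forecast of -18.0 kcal/mol for the reaction energy in electronic energy between the separate, relaxed molecules of the two sides at ωB97M-V/def2-TZVP//B3LYP-D3(BJ)/def2-SVP in the gas phase was 23.2 kcal/mol too low.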